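Two bonds to make and a pair of triple bonds to give up, all between labelled atoms in this drawing: `Cl[C:6]#[N+:8][N-:5]c1ccccc1.C[C:1]#[C:7]C=O>>C[c:1]1[c:6](Cl)[n:8][n:5](-c2ccccc2)[c:7]1C=O`. The step drawn here, read from left to right, is a 1,3-dipolar cycloaddition of a nitrile imine to an alkyne. The bonds that form are C6-C1 and N5-C7. C6-N8 and C1-C7 are drawn triple in the reactants and stand as ring bonds in the product, and N8-N5 links the same two atoms on both sides of the arrow.

The nitrile imine `Cl[C:6]#[N+:8][N-:5]c1ccccc1` is a three-atom chain running from C6 through N8 to N5. C6 carries a chlorine. N8 has the formal plus charge and bears nothing beyond C6 and N5. N5 has the formal minus charge and carries a phenyl group. The alkyne `C[C:1]#[C:7]C=O` has a methyl group on C1 and a formyl group on C7, so neither alkyne carbon bears a hydrogen.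

The two ends of the chain, C6 and N5, are the atoms that bond to the alkyne. The pairing as drawn joins the chlorine-bearing C6 to the methyl-bearing C1, and the phenyl-bearing N5 to the formyl-bearing C7. At the saddle point the reacting atoms C1, C6, N8, N5 and C7 form a ring of five atoms.

The product `C[c:1]1[c:6](Cl)[n:8][n:5](-c2ccccc2)[c:7]1C=O` is a pyrazole: its new five-membered ring holds N8 and N5 as neighbours, and the formal charges are gone. In that ring C6 bears the chlorine, C1 the methyl group, C7 the formyl group and N5 the phenyl group.

Barriers from the complex of the two partners, in electronic energy, in the gas phase, on geometries optimised at B3LYP-D3(BJ)/def2-SVP. From the separated molecules this step's barrier at B3LYP-D3(BJ)/def2-SVP reads -2.9 kcal/mol: the minus sign means that the saddle point lies below them; they first bind to a complex 7.1 kcal/mol below them, and from that complex the barriers here are counted. The depth of the complex is no sharp number here: in a double-zeta basis close partners borrow each other's basis functions, and that lowers both the complex and the transition state by a few kcal/mol against the separated molecules. From B3LYP-D3(BJ)/def2-SVP to B3LYP-D3(BJ)/def2-TZVP this step's barrier goes from 4.2 kcal/mol to 4.6 kcal/mol: by +0.4 kcal/mol. Over 153 steps of the class, computed alike, that change has a median of +0.8 kcal/mol; its middle eight tenths run from 0.0 kcal/mol to +1.3 kcal/mol: this step lies inside that span. The barrier at B3LYP-D3(BJ)/def2-SVP with the class's median added came within 0.8 kcal/mol of the barrier at B3LYP-D3(BJ)/def2-TZVP in eight of ten or more of these steps: allow for as much on a next step of the class. This step's own sum, 5.0 kcal/mol, misses its barrier at B3LYP-D3(BJ)/def2-TZVP by 0.4 kcal/mol: within the allowance; without the median added the miss is 0.4 kcal/mol; this step is itself among the 153 steps counted.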